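The bonds to be made and broken stand in the drawn step: `c1coc(/[CH:7]=[CH:5]/[CH:3]=[CH2:9])c1.CNC(=O)[CH:2]=[CH2:4]>>CNC(=O)[C@@H:2]1[CH2:9][CH:3]=[CH:5][C@@H:7](c2ccco2)[CH2:4]1`. Two bonds form, C9-C2 and C7-C4. C9-C3, C5-C7 and C2-C4 each drop to a single bond, and C3-C5 rises to a double bond. The atoms C2, C9, C3, C5, C7 and C4 make up the six-membered ring of the product, with the methylcarbamoyl group on C2 and the furan ring on C7. The step drawn here, read from left to right, is a Diels-Alder reaction. The saddle point discussed in this case is exo, with the amide carbonyl group s-cis to the reacting C2-C4 double bond.

How high is the barrier at this one saddle point? Which kind of energy is quoted, and from which starting point does the count begin?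

Here the level is ωB97M-V/def2-TZVP//B3LYP-D3(BJ)/def2-SVP in the gas phase, energies are told in electronic energy and a barrier is measured from the separated molecules, save where something else is named. On that convention the calculation finds a barrier of 17.7 kcal/mol in electronic energy above the separated molecules at ωB97M-V/def2-TZVP//B3LYP-D3(BJ)/def2-SVP in the gas phase. The zero-point term brings a barrier of 19.6 kcal/mol in electronic energy with zero-point energy above the separated molecules at ωB97M-V/def2-TZVP//B3LYP-D3(BJ)/def2-SVP in the gas phase.

The enthalpy of activation is the difference in enthalpy between the transition state and the starting molecules, and it carries the zero-point energy, the thermal energy of motion and a pressure-volume term. The enthalpy entry is a barrier of 18.8 kcal/mol in enthalpy above the separated molecules at ωB97M-V/def2-TZVP//B3LYP-D3(BJ)/def2-SVP in the gas phase. Free energy comes next, with a barrier of 32.9 kcal/mol in free energy (harmonic, 1 atm) above the separated molecules at ωB97M-V/def2-TZVP//B3LYP-D3(BJ)/def2-SVP in the gas phase. The treatment of the low modes gives a barrier of 33.8 kcal/mol in free energy (low modes after Grimme, 1 atm) above the separated molecules at ωB97M-V/def2-TZVP//B3LYP-D3(BJ)/def2-SVP in the gas phase. A change of standard state then leaves a barrier of 31.0 kcal/mol in free energy (harmonic, 1 M) above the separated molecules at ωB97M-V/def2-TZVP//B3LYP-D3(BJ)/def2-SVP in the gas phase. With the low modes treated in the same way, the figure is a barrier of 31.9 kcal/mol in free energy (low modes after Grimme, 1 M) above the separated molecules at ωB97M-V/def2-TZVP//B3LYP-D3(BJ)/def2-SVP in the gas phase.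

So far the count has begun at the separated molecules. The two partners also form a complex, and this minimum at the reactant end of the path is a starting point of its own. From that minimum the climb comes out as a barrier of 20.8 kcal/mol in electronic energy above the complex of the two partners at ωB97M-V/def2-TZVP//B3LYP-D3(BJ)/def2-SVP in the gas phase. Its free-energy counterpart is a barrier of 25.7 kcal/mol in free energy (harmonic, 1 M) above the complex of the two partners at ωB97M-V/def2-TZVP//B3LYP-D3(BJ)/def2-SVP in the gas phase.

How far apart do the two zeros lie? Counted from the complex of the two partners the barrier in electronic energy at B3LYP-D3(BJ)/def2-SVP in the gas phase is 5.1 kcal/mol higher than counted from the separated molecules. Keep basis-set superposition in mind: with a double-zeta basis, partners that sit close use each other's basis functions, so the complex and the saddle point both come out a few kcal/mol too low relative to the separated molecules.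

Where does the step lead? The step has a -37.8 kcal/mol reaction energy in electronic energy between the minima at the two ends of the path at ωB97M-V/def2-TZVP//B3LYP-D3(BJ)/def2-SVP in the gas phase. The path shows a -32.5 kcal/mol reaction energy in electronic energy between the minima at the two ends of the path at B3LYP-D3(BJ)/def2-SVP in the gas phase.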